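Made and broken in `C/[N:7]=[C:3](\C)[NH:8][C:4](=O)O>>[H]/[N:8]=[C:3](\C)[N:7](C)[C:4](=O)O`: C4-N7 forms and N8-C4 breaks. What changes in this step is this: a carbon-nitrogen bond forms, a carbon-nitrogen bond breaks, a carbon-nitrogen single bond becomes a double bond and a carbon-nitrogen double bond becomes a single bond; the class of this step holds steps that start from one molecule, taken from a public data set and computed anew, that share one pattern of such changes with it. For the class it counts which bonds change and which of them share an atom, nothing else in the molecule; no member has more than 9 non-hydrogen atoms.

The reactant is one open-chain molecule with no ring as drawn. Its central carbon C3 carries a methyl group and two nitrogens, N7 through a double bond and N8 through a single bond. N7 bears a methyl group as its only substituent beyond C3. N8 bears one hydrogen and, through N8-C4, the carboxyl carbon. C4 carries a carbonyl oxygen and a hydroxyl group. The path from N7 to C4 runs through C3 and N8, three bonds as drawn. Each of the four changing bonds has C3 or C4 at one end and N7 or N8 at the other. At the saddle point the reacting atoms C3, N7, C4 and N8 form a ring of four atoms. In the same step N8-C3 rises to a double bond and C3-N7 drops to a single bond. New in the product: N7 carries the carboxyl group through C4-N7 beside its methyl group and C3, and N8 bears its hydrogen as its only substituent beyond C3.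

B3LYP-D3(BJ)/def2-SVP, gas phase, for energies, geometries and harmonic frequencies alike; in this class one molecule passes through the saddle point, and both barriers count from the minimum at the reactant end of the path. At absolute zero the vibrations still hold energy, the zero-point energy; its change up to the saddle point corrects the electronic barrier. This step's barrier goes from 35.3 kcal/mol in electronic energy to 33.4 kcal/mol with zero-point energy: by -1.9 kcal/mol. Counted over 76 of the class's steps, the correction has a median of -2.2 kcal/mol; the middle four fifths reach from -3.1 kcal/mol to -1.5 kcal/mol; the step told here lies inside that range. A margin of 0.9 kcal/mol around the electronic barrier less 2.2 kcal/mol took in at least four in five of these steps: keep it for a further step. Checked on this step itself: 33.1 kcal/mol from the rule, 33.4 kcal/mol from the calculation, a distance of 0.3 kcal/mol, inside the margin.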